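Look at the reaction as drawn, and start with what sits on the reacting atoms: `COc1cccc(/[C:1](C)=[S+:4]/[O-:9])c1.FC(F)(F)[C:6]#[CH:3]>>COc1cccc([C@:1]2(C)[S:4][O:9][C:6](C(F)(F)F)=[CH:3]2)c1`. What does C1 carry? It carries a methyl group and a phenyl ring, and that ring has a methoxy group meta to the point where C1 is attached. C1 is doubly bonded to S4, which bears a formal plus charge, and S4 is singly bonded to O9, which bears a formal minus charge. So C1, S4 and O9 make a chain of three atoms. And the other molecule? It is a terminal alkyne. C3 carries a hydrogen, C6 carries a trifluoromethyl group, and a triple bond joins C3 and C6. As drawn, from left to right, this step is a 1,3-dipolar cycloaddition of a sulfine (a thiocarbonyl oxide) to an alkyne.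

Now read the product against the two reactants, atom by atom. Which bonds are new? Two bonds form. C1-C3 joins the carbon with the methyl group and the aryl ring to the alkyne carbon with the hydrogen. O9-C6 joins the oxygen to the alkyne carbon with the trifluoromethyl group. Which drawn bonds change their order? C1-S4 drops to a single bond, and C3-C6 drops to a double bond. S4-O9 is drawn single on both sides. The product carries no formal charges.

What do you hold at the end? You hold a five-membered ring, and going round it you meet C1, S4, O9, C6 and C3. What does each ring carbon bear now? C1 is bonded to four different groups: the methyl group, the aryl ring, S4 and C3. That makes C1 a stereocentre, and the product is drawn as one of its two mirror forms. C6 bears the trifluoromethyl group and O9, C3 bears the hydrogen, and the double bond of the ring lies between these two carbons. Between the two ends of the path lies the saddle point, where the reacting atoms form a ring of five atoms.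

A bond's progress is the share made of its change in Wiberg bond order from end to end of the path; the energies, electronic, in the gas phase, at B3LYP-D3(BJ)/def2-SVP, count from the complex of the two partners. 16.1 kcal/mol is the barrier, -54.8 kcal/mol the reaction energy. The saddle point in numbers: C1-C3 2.26 Å (bond order 0.31) and O9-C6 2.08 Å (bond order 0.31). There the two forming bonds have come 30% of their way on the mean; in its class, 405 steps computed alike, the median is 30% and eight of ten lie between 28% and 31%: this step lies at that median. Of these steps the half with a reaction energy of -57.5 kcal/mol or under has its saddle points at a median of 29%, the other half at 30%: within a point of each other: in this class the two halves do not part; this step is of the less downhill half. Three classes, computed alike and ordered by their median reaction energies, each with that median and, behind it, the median of how far the bonds have come at its saddle points: this step's own class, 405 steps: -57.5 kcal/mol, 30%; 43 steps of the kind a 4 pi electrocyclic ring closure of a pentadienyl cation: -19.5 kcal/mol, 29%; 34 steps of the kind a [2+2] cycloreversion of a beta-lactam to an alkene and an isocyanate: +13.8 kcal/mol, 66%. In this step's class the bonds have come within 2 points of the class's median in eight of ten or more of the steps: so much to allow for on a next step of the class. The def2-SVP basis is too small for the bonds of oxidised sulfur. With the geometries unchanged, a better level, ωB97M-V/def2-TZVP, gives this step a barrier of 22.6 kcal/mol and a reaction energy of -48.3 kcal/mol. At ωB97M-V/def2-TZVP the median reaction energy for this step's class would be about -50 kcal/mol in place of -57.5 kcal/mol.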